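Start with the drawing, `C/[N+:5]([CH2-:9])=[CH:7]/C#N.C/[CH:6]=[CH:8]/C=O>>C[N:5]1[CH2:9][C@@H:6](C)[C@H:8](C=O)[C@@H:7]1C#N`, and look at what sits on each reacting atom. The left-hand partner, `[CH2-:9]/[N+:5](C)=[CH:7]\C#N`, is a three-atom chain built around N5. N5 carries a methyl group and a formal plus charge. On one side it is tied to C9, a methylene end drawn with the formal minus charge. On the other side it has a double bond to C7, and C7 holds one hydrogen and the cyano group. The right-hand partner, `C/[CH:6]=[CH:8]/C=O`, is a small unsaturated aldehyde. Its carbon-carbon double bond runs between C6 and C8. C6 carries a methyl group and one hydrogen, while C8 carries the formyl group and one hydrogen. Each partner therefore has two different ends, and the drawing has to tell us which end meets which.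

The product, `C[C@@H:6]1[CH2:9][N:5](C)[C@@H:7](C#N)[C@H:8]1C=O`, settles that. It is a five-membered ring of four carbons and one nitrogen. Walking round it, we go from N5 to C9, on to C6, then C8, then C7, and back to N5. The carbon with the cyano group is now bonded to the carbon with the formyl group, so those two groups stand on neighbouring ring atoms. The methylene carbon is bonded to the carbon with the methyl group. N5 ends up as a neutral ring nitrogen with three single bonds, and the formal charges of the left-hand partner are gone. The cyano group, the formyl group and both methyl groups carry over unchanged. The product as drawn has stereocentres at C6, C7 and C8.

The calculation treats all of this as one step with one saddle point, and that transition state is exo, with the formyl group s-trans to the reacting C6-C8 double bond. How high is the pass?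

Each number in a solvent rests on single points at the gas-phase geometries, in electronic energy at B3LYP-D3(BJ)/def2-SVP, and is set against the gas phase; the barrier is counted from the complex of the two partners; up to 0.5 kcal/mol counts as about the same. For this exo saddle point, with its formyl group s-trans, the calculation finds a barrier of 11.6 kcal/mol in the gas phase. For acetonitrile, the conductor-like model lowers the barrier by 5.0 kcal/mol; SMD lowers it by 5.0 kcal/mol. For toluene, the conductor-like model lowers the barrier by 2.5 kcal/mol; SMD lowers it by 2.2 kcal/mol. In the conductor-like model the barrier comes out 2.5 kcal/mol lower in acetonitrile than in toluene. Charges are IAO charges. The labelled atoms are N5 with its methyl group, the methylene carbon C9, the cyano-bearing carbon C7, the methyl-bearing carbon C6 and the formyl-bearing carbon C8; at them C7-C8 and C9-C6 form and C8-C6 drops to a single bond. The labelled atoms bear 0.14 e less charge, whatever its sign, at the transition state than at the reactant end of the path. Of every 100 steps computed alike whose labelled atoms bear over 0.10 e less charge, signs aside, at the transition state, acetonitrile in the conductor-like model lowers the barrier in 31, leaves it about the same in 37 and raises it in 32: this step is one of the 31 with the lower barrier; in SMD acetonitrile lowers this step's barrier.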